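`[CH:6]#[N+:7][O-:4].COC[C:9](C(=O)OC)=[CH2:1]`

Notes to self on the ring closure, walked along the path. The reacting atoms make a ring of five: C6, N7 and O4 come from `[CH:6]#[N+:7][O-:4]`, C9 and C1 from `COC[C:9](C(=O)OC)=[CH2:1]`. In the three-atom partner, C6 carries a hydrogen and is drawn with a triple bond to N7. N7 holds the formal positive charge and O4 the formal negative one. In the alkene, C1 is the methylene end. C9 is the carbon that carries both the ester group and the methoxymethyl group.

The product is `COC[C@:9]1(C(=O)OC)[CH:6]=[N:7][O:4][CH2:1]1`. Reading it against the reactants: C6-C9 forms and O4-C1 forms, and these two bonds close the ring. C9-C1 drops to a single bond. C6-N7 is drawn triple on the reactant side and double in the product. C9 ends up bonded to four different carbon groups, so it is a stereocentre in the product as drawn. The whole step is `[CH:6]#[N+:7][O-:4].COC[C:9](C(=O)OC)=[CH2:1]>>COC[C@:9]1(C(=O)OC)[CH:6]=[N:7][O:4][CH2:1]1`.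

Questions to carry along. Does the path run through in a single go, or does something sit in between? Where on the path is the transition state, and how high is it? How do the two new bonds stand relative to each other there?

Conventions before any number. On bonding, the charges are IAO charges and the bond orders are of Wiberg's kind, in the IAO basis. On energies, what follows is electronic energy at B3LYP-D3(BJ)/def2-SVP in the gas phase wherever nothing else is named, with each barrier counted from the complex of the two partners.

On the overall shape of the profile, the path runs in one stage.

Start near the reactant end and look at the two gaps that have to close, from C6 to C9 and from O4 to C1. In the calculation, 5% into the stretch of the path in which the bonds change, the electronic energy at B3LYP-D3(BJ)/def2-SVP in the gas phase stands at 11.3 kcal/mol above the complex of the two partners; C6-C9 is 2.62 Å long (bond order 0.05), O4-C1 is 2.52 Å long (0.07).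

Next thing to locate is the top of the profile. Computed along the path, the transition state lies at 37% of the stretch of the path in which the bonds change. In terms of bonding, judged by how far the bond changes have come, the transition state is early. The geometry there has the five reacting atoms in a ring, and the ester carbonyl group is s-trans to the reacting C9-C1 double bond. On the question of the two new bonds, O4-C1 and C6-C9 are about equally far along at the transition state.

How high is that top? The path's own profile peaks with a barrier of 17.8 kcal/mol in electronic energy above the complex of the two partners at B3LYP-D3(BJ)/def2-SVP in the gas phase. A single-point refinement on the same geometry yields a barrier of 19.8 kcal/mol in electronic energy above the complex of the two partners at ωB97M-V/def2-TZVP//B3LYP-D3(BJ)/def2-SVP in the gas phase.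

Past the top, the midpoints of the two bond changes are worth noting for later. For the carbon-carbon bond, C6-C9 reaches half of its change at 52% of the stretch of the path in which the bonds change. For the oxygen-carbon bond, O4-C1 reaches half of its change at 54% of that stretch.

Finally, move on toward the product side and look again at the same two distances and their bond orders, and at where the energy stands relative to the complex. There, 75% into the stretch of the path in which the bonds change, the electronic energy at B3LYP-D3(BJ)/def2-SVP in the gas phase stands at 2.0 kcal/mol below the complex of the two partners; C6-C9 is 1.76 Å long (bond order 0.78), O4-C1 is 1.89 Å long (0.68).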